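`C/[N:9]=[N+:5](\C)[N-:2]C(=O)C(F)(F)F.C[CH:7]=[CH2:6]`

A methyl group on N9, a methyl group on N5 and a trifluoroacetyl group on N2 are the substituents of the nitrogen chain in the reaction `C/[N:9]=[N+:5](\C)[N-:2]C(=O)C(F)(F)F.C[CH:7]=[CH2:6]>>C[N:9]1[N:5](C)[N:2](C(=O)C(F)(F)F)[CH2:6][C@H:7]1C`. As drawn, from left to right, this step is a 1,3-dipolar cycloaddition of an azimine to an alkene. In the azimine `C/[N:9]=[N+:5](\C)[N-:2]C(=O)C(F)(F)F`, N9 is doubly bonded to the middle atom N5, which carries the formal positive charge, and N5 is singly bonded to N2, which carries the formal negative charge. The alkene `C[CH:7]=[CH2:6]` is propene: its double bond joins C7, which bears a methyl group and one hydrogen, to the methylene end C6. Two bonds form: N9-C7 joins one end of the nitrogen chain to the methyl-bearing alkene carbon, and N2-C6 joins the other end to the methylene carbon. N9-N5 drops to a single bond, and C7-C6 drops to a single bond. The product `C[C@@H:7]1[CH2:6][N:2](C(=O)C(F)(F)F)[N:5](C)[N:9]1C` has a new five-membered ring of three nitrogen and two carbon atoms and carries no formal charges. In that ring, N9 now bears C7 beside its methyl group, and N2 bears C6 beside its trifluoroacetyl group. In this class two molecules meet at the saddle point; its barriers here are measured from the separated molecules, at B3LYP-D3(BJ)/def2-SVP, gas phase, on that level's own geometries and harmonic frequencies. The energy that vibrations keep at absolute zero, the zero-point energy, differs between starting point and saddle point: that difference is added to the electronic barrier. For this step the calculation gives 6.2 kcal/mol in electronic energy and 8.1 kcal/mol with zero-point energy: its correction is +1.9 kcal/mol. 198 of this class's steps give a median correction of +1.6 kcal/mol; their middle four fifths span +1.2 kcal/mol to +2.0 kcal/mol; the step told here lies inside that range. With 1.6 kcal/mol added, the electronic barrier met the barrier with zero-point energy within 0.4 kcal/mol in at least four of five counted steps; the same serves for a further step of the class. Tried on this step: 6.2 kcal/mol and 1.6 kcal/mol add up to 7.8 kcal/mol; the calculation gives 8.1 kcal/mol: 0.3 kcal/mol off, inside the margin.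

How often such an estimate holds was counted on some computed cases of the class; for further cases it may hold less often.

The path computed for this step runs through the endo saddle point. On the same geometries the more reliable ωB97M-V/def2-TZVP gives this step an electronic barrier of 15.0 kcal/mol.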